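In `C[C:10]#[N+:7][N-:4][C:6](c1cc(F)cc(F)c1)=[C:9](C)[CH3:8]>>C/[CH:10]=[N:7]/[N:4]=[C:6](/c1cc(F)cc(F)c1)[C:9](C)=[CH2:8]`, the nitrile carbon C10 carries a methyl group and is triply bonded to N7, which bears a formal positive charge. N4, bonded to N7, bears a formal negative charge and is also bonded to C6. C6 holds a phenyl ring with two fluorine atoms, each meta to C6, and is doubly bonded to C9. C9 carries two methyl groups, and C8, the carbon of one of them, holds H8. As drawn, from left to right, this step is a [1,6] shift of hydrogen from a methyl group, cis to the dipole on the far carbon of the vinyl group, to the nitrile carbon of an N-vinyl nitrile imine, giving an azine. This shift is one of two rival steps of this nitrile imine, and this calculation does not show it to beat the other, ring closure to a 4H-pyrazole.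

The reactant is the nitrile imine, a neutral molecule drawn with its two opposite formal charges on N7 and N4. The product is the azine, drawn with no formal charges, in which the chain C10, N7, N4, C6 has a carbon-nitrogen double bond at each end. One new bond stands on the product side, H8-C10, and one bond is gone, H8-C8: H8 passes from C8 to C10. C10 has two neighbours in the reactant and three in the product: its methyl carbon, N7 and the former H8. N7-C10 is drawn triple in the reactant and double in the product. C6-N4 rises to a double bond. C9-C6 drops to a single bond. C8-C9 rises to a double bond, and C8, a methyl carbon in the reactant, is a methylene end in the product.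

Each reaction energy is taken between the reactant and the product, each at its lowest located minimum; electronic energies in the gas phase are used throughout; both levels are run on one set of geometries, from B3LYP-D3(BJ)/def2-SVP. This step's reaction energy is -21.0 kcal/mol at B3LYP-D3(BJ)/def2-SVP and -22.0 kcal/mol at B3LYP-D3(BJ)/def2-TZVP: the reaction energy shifts by -1.0 kcal/mol. Among the 99 steps counted for this class, the median shift is -1.4 kcal/mol and eight of ten fall between -1.9 kcal/mol and -0.7 kcal/mol; among those counted, this step lies inside that span. On a further step of the class, take 1.4 kcal/mol off its reaction energy at B3LYP-D3(BJ)/def2-SVP to estimate the one at B3LYP-D3(BJ)/def2-TZVP; 0.7 kcal/mol is the margin, that span's farthest reach from its median; the margin is on the shift between the two levels alone, not on how accurate either level is. On this step: -21.0 kcal/mol less 1.4 kcal/mol gives -22.4 kcal/mol; at B3LYP-D3(BJ)/def2-TZVP the calculation gives -22.0 kcal/mol, 0.4 kcal/mol away, inside the margin; taken over unchanged, the value at B3LYP-D3(BJ)/def2-SVP would lie 1.0 kcal/mol from the one at B3LYP-D3(BJ)/def2-TZVP.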